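Anyone planning this reaction looks at the groups on the reacting atoms, and the drawing shows them all: `C[N+:4](=[CH2:5])[N-:3]C(=O)C(F)(F)F.CCOC(=O)[C:2]#[CH:7]>>CCOC(=O)[C:2]1=[CH:7][CH2:5][N:4](C)[N:3]1C(=O)C(F)(F)F`. As drawn, from left to right, this step is a 1,3-dipolar cycloaddition of an azomethine imine to an alkyne.

In the azomethine imine, N4 bears a methyl group and a formal positive charge, and it has a double bond to C5, a methylene end with two hydrogens. N3 is bonded to N4, bears a formal negative charge, and carries a trifluoroacetyl group through that group's carbonyl carbon. The other molecule on the left is ethyl propiolate, an alkyne with the triple bond C7-C2. C2 carries the ethyl ester group through the ester's carbonyl carbon, and C7 carries one hydrogen.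

The right side is one molecule that holds every atom of both partners. It contains a ring of five atoms, which run N3, N4, C5, C7, C2 and back to N3. Two bonds form. C5-C7 is a new bond, joining the methylene end of the azomethine imine to the hydrogen-bearing alkyne carbon. N3-C2 is a new bond, joining the acylated nitrogen to the ester-bearing alkyne carbon. No pair of bonded atoms comes fully apart. C5-N4 drops to a single bond, and C7-C2, a triple bond on the left, is a double bond in the ring. N3 and N4 carry no formal charge in the product, and each nitrogen has three bonds to carbon or nitrogen.

The energies are electronic, in the gas phase; both levels are run on one set of geometries, from B3LYP-D3(BJ)/def2-SVP; reaction energies are differences between the separate, relaxed molecules of the two sides. From B3LYP-D3(BJ)/def2-SVP to ωB97M-V/def2-TZVP this step's reaction energy goes from -64.7 kcal/mol to -62.9 kcal/mol, a shift of +1.8 kcal/mol. For this class (137 counted steps), shifts run from +0.7 kcal/mol to +2.8 kcal/mol in eight cases of ten, with a median of +1.7 kcal/mol; among those counted, this step lies inside that span. For a further step of this class, add 1.7 kcal/mol to the value at B3LYP-D3(BJ)/def2-SVP, and the result estimates its reaction energy at ωB97M-V/def2-TZVP; the margin is 1.1 kcal/mol, as far as that span reaches from the median; the margin is on the shift between the two levels alone, not on how accurate either level is. This step by the rule: -64.7 kcal/mol plus 1.7 kcal/mol comes to -63.0 kcal/mol; the value computed at ωB97M-V/def2-TZVP is -62.9 kcal/mol; the difference, 0.1 kcal/mol, is inside the margin.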